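Which bonds have to be made and broken between the labelled atoms of `C[C:4]1(C)N[C:7](N)=[N:5][C:3]1=O>>C[C:4]1(C)N[C:7]1(N)[N:5]=[C:3]=O`? Sorted by what happens to the bonds, this step stands with steps that start from one molecule, from two public data sets, recomputed at one level, in which likewise a carbon-carbon bond forms, a carbon-carbon bond breaks, a carbon-nitrogen single bond becomes a double bond and a carbon-nitrogen double bond becomes a single bond. In the steps of one class the same bonds change and the same ones share an atom; the members have at most 10 non-hydrogen atoms. You make C4-C7 and you break C4-C3. What are you starting from? One molecule, a five-membered ring of C3, C4, C7, N5 and an unlabelled nitrogen that carries a hydrogen. What sits at C3? A carbonyl oxygen, and the ring links C3 to C4 and to N5. C4 carries two methyl groups and is bonded to the unlabelled nitrogen. C7 carries an amino group, is bonded to that same nitrogen, and has the double bond to N5. Now the other two changes: C3-N5 rises to a double bond, and C7-N5 drops to a single bond. What is new in the product? A three-membered ring, an aziridine, made of C4, C7 and the unlabelled nitrogen, and an isocyanate group, in which C3 has double bonds to N5 and to oxygen. C7 now bears the amino group and that isocyanate group, bonded through N5. At the saddle point, the reacting atoms C3, C4, C7 and N5 form a ring of four atoms. B3LYP-D3(BJ)/def2-SVP, gas phase, for energies, geometries and harmonic frequencies alike; in this class one molecule passes through the saddle point, and both barriers count from the minimum at the reactant end of the path. The zero-point energy is the vibrational energy left at absolute zero; the saddle point's share less the starting point's is added to the electronic barrier. This step's barrier is 79.3 kcal/mol in electronic energy and 75.8 kcal/mol with zero-point energy: a correction of -3.5 kcal/mol. Four in five of 139 counted steps of the class show a correction from -3.7 kcal/mol to -1.7 kcal/mol, median -2.6 kcal/mol; this step's correction lies inside that range. An estimate for a further step of the class: its electronic barrier with 2.6 kcal/mol taken off, give or take 1.1 kcal/mol; at least four counted steps in five bear that out. On this step the rule predicts 76.7 kcal/mol, the calculation finds 75.8 kcal/mol, 0.9 kcal/mol away, inside the margin.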